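What is the barrier of this step, and which different numbers can correctly carry that name? The bonds to be made and broken stand in `C[C:4](C)([S@+:6](c1ccc(Br)cc1)[CH2-:1])[CH3:7]>>Brc1ccc([S:6][CH3:1])cc1.C[C:4](C)=[CH2:7]`. H7-C1 forms, H7-C7 breaks and C4-S6 breaks. C1 is a methylene end on S6 with a negative formal charge, and S6 carries the positive one. S6 also bears the bromine-substituted benzene ring and C4, and C4 holds two methyl groups beside the methyl carbon C7. H7 moves from C7 to C1, S6 separates from C4, and C7-C4 rises to a double bond. S6 keeps C1 and the ring, so the sulfur leaves as a sulfide.

As drawn, from left to right, this step is an alpha',beta elimination of a free sulfonium ylide over five centres, the ylide carbon taking the beta hydrogen, giving an alkene and a sulfide.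

How high does the saddle point stand above the reactant? How does that height change with the kind of energy quoted, and how does it change with the level of theory?

Energies are given in electronic energy at ωB97M-V/def2-TZVP//B3LYP-D3(BJ)/def2-SVP in the gas phase and a barrier is counted from the reactant at its lowest located minimum, unless something else is named. The climb to the saddle point comes out as a 19.1 kcal/mol barrier at ωB97M-V/def2-TZVP//B3LYP-D3(BJ)/def2-SVP in the gas phase, in electronic energy, above the reactant at its lowest located minimum.

The kind of energy comes first. Zero-point energy is the vibrational energy that a molecule retains even in its lowest vibrational state. With this term included, the step has a 17.2 kcal/mol barrier at ωB97M-V/def2-TZVP//B3LYP-D3(BJ)/def2-SVP in the gas phase, in electronic energy with zero-point energy, above the reactant at its lowest located minimum. As a shift, going from electronic energy to electronic energy with zero-point energy at B3LYP-D3(BJ)/def2-SVP in the gas phase lowers the barrier, counted from the reactant at its lowest located minimum, by 1.9 kcal/mol. Enthalpy is next, and the step shows a 16.9 kcal/mol barrier at ωB97M-V/def2-TZVP//B3LYP-D3(BJ)/def2-SVP in the gas phase, in enthalpy, above the reactant at its lowest located minimum. As a shift, going from electronic energy to enthalpy at B3LYP-D3(BJ)/def2-SVP in the gas phase lowers the barrier, counted from the reactant at its lowest located minimum, by 2.2 kcal/mol. Free energy comes after that. Its harmonic form gives a 17.1 kcal/mol barrier at ωB97M-V/def2-TZVP//B3LYP-D3(BJ)/def2-SVP in the gas phase, in free energy (harmonic, 1 atm), above the reactant at its lowest located minimum. As a shift, going from electronic energy to free energy (harmonic, 1 atm) at B3LYP-D3(BJ)/def2-SVP in the gas phase lowers the barrier, counted from the reactant at its lowest located minimum, by 2.0 kcal/mol. The other standard state gives a 17.1 kcal/mol barrier at ωB97M-V/def2-TZVP//B3LYP-D3(BJ)/def2-SVP in the gas phase, in free energy (harmonic, 1 M), above the reactant at its lowest located minimum. The treatment of the low modes brings a 17.3 kcal/mol barrier at ωB97M-V/def2-TZVP//B3LYP-D3(BJ)/def2-SVP in the gas phase, in free energy (low modes after Grimme, 1 atm), above the reactant at its lowest located minimum. As a shift, going from electronic energy to free energy (low modes after Grimme, 1 atm) at B3LYP-D3(BJ)/def2-SVP in the gas phase lowers the barrier, counted from the reactant at its lowest located minimum, by 1.8 kcal/mol. With the standard state changed, that treatment brings a 17.3 kcal/mol barrier at ωB97M-V/def2-TZVP//B3LYP-D3(BJ)/def2-SVP in the gas phase, in free energy (low modes after Grimme, 1 M), above the reactant at its lowest located minimum.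

Now the geometries stay fixed and the level of theory changes. What does each level give? Level after level on the same structures (the saddle point and the minima on both sides, from B3LYP-D3(BJ)/def2-SVP), the barrier in electronic energy above the reactant at its lowest located minimum in the gas phase reads 9.4 kcal/mol at B3LYP-D3(BJ)/def2-SVP, 10.7 kcal/mol at B3LYP/6-31G(d), 14.7 kcal/mol at PBE0-D3(BJ)/def2-TZVP and 19.1 kcal/mol at ωB97M-V/def2-TZVP. Counted as a shift, in electronic energy in the gas phase, the change from B3LYP-D3(BJ)/def2-SVP to B3LYP/6-31G(d)//B3LYP-D3(BJ)/def2-SVP raises the barrier, counted from the reactant at its lowest located minimum, by 1.3 kcal/mol. Next, in electronic energy in the gas phase, the change from B3LYP-D3(BJ)/def2-SVP to PBE0-D3(BJ)/def2-TZVP//B3LYP-D3(BJ)/def2-SVP raises the barrier, counted from the reactant at its lowest located minimum, by 5.3 kcal/mol.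

The path ends at the sulfide `CSc1ccc(Br)cc1` and the alkene `C=C(C)C`. The step has a -40.5 kcal/mol reaction energy at B3LYP-D3(BJ)/def2-SVP in the gas phase, in electronic energy, between the minima at the two ends of the path. The step also has a -35.8 kcal/mol reaction energy at ωB97M-V/def2-TZVP//B3LYP-D3(BJ)/def2-SVP in the gas phase, in electronic energy, between the minima at the two ends of the path.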